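`C[C:8](C)=[C:5]=O.Cl[C:1]#[CH:3]>>C[C:8]1(C)[C:5](=O)[C:1](Cl)=[CH:3]1`

`C[C:8](C)=[C:5]=O.c1csc([C:1]#[CH:3])c1>>C[C:8]1(C)[C:5](=O)[C:1](c2cccs2)=[CH:3]1`

Each of the two reactions drawn here, read from left to right, is a [2+2] cycloaddition of a ketene with an alkyne to a cyclobutenone.

Both the chloro member and the 2-thienyl member start from the same ketene, dimethylketene. Its C8 carries two methyl groups and is double-bonded to C5, and C5 is double-bonded to the oxygen. The second molecule in each reaction is a terminal alkyne, with a triple bond between C1 and C3 and one hydrogen on C3.

The bond changes are the same in both members. Two bonds form, C8-C3 and C5-C1. C8-C5 drops to a single bond and C1-C3 drops to a double bond, and neither pair of atoms comes apart.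

The one group that differs sits on C1, an atom that takes up a new bond in the reaction. In the chloro member that group is a chlorine atom. In the 2-thienyl member it is a thiophene ring, joined to C1 through the ring carbon next to sulfur.

Each product is a four-membered ring ketone with one ring double bond. Its ring atoms are C8, C5, C1 and C3. C5 is the carbonyl carbon, C8 keeps both methyl groups, C3 keeps its hydrogen, and C1 keeps the chlorine atom or the thiophene ring.

No structure is optimised anew for the other kind of energy: geometries and harmonic frequencies are those of B3LYP-D3(BJ)/def2-SVP; either member's barrier starts from the separated molecules; the barriers are given at B3LYP-D3(BJ)/def2-SVP, in the gas phase, all of them; two barriers that lie 1.0 kcal/mol or less apart count as too close to call; zero-point-corrected means that the zero-point energy of the harmonic vibrations is added to the electronic energy.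

In electronic energy, the chloro member has a barrier of 24.1 kcal/mol and the 2-thienyl member one of 22.9 kcal/mol; the gap is 1.2 kcal/mol, and the lower barrier is the 2-thienyl member's.

The barriers in the zero-point-corrected energy are 23.8 kcal/mol for the chloro member and 22.9 kcal/mol for the 2-thienyl member; with 0.9 kcal/mol between the two, the barriers are too close to call.

With the change of the kind of energy the chloro member's barrier moves by -0.3 kcal/mol and the 2-thienyl member's by 0.0 kcal/mol; taken as the 2-thienyl member's barrier less the chloro member's, the gap is -1.2 kcal/mol in electronic energy and -0.9 kcal/mol in the zero-point-corrected energy, a move of 0.3 kcal/mol.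

For the 60 pairs counted in this class, which 53 reactions make up, a gap moves by 0.2 kcal/mol in the median where a barrier moves by 0.4 kcal/mol (sizes alone), and by 0.4 kcal/mol or less in eight pairs of ten; where the gap is called in electronic energy, in 50 pairs, the order holds in the zero-point-corrected energy in 47, turns in none and is too close to call in 3; this pair is among those counted.

When a further pair of the class is taken up, the gap in the zero-point-corrected energy is estimated as the gap in electronic energy, plus or minus 0.4 kcal/mol in eight cases of ten; a single barrier is another matter: its median move, 0.4 kcal/mol, is at least twice the gap's, 0.2 kcal/mol; how true the harmonic treatment is lies outside these numbers.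

The gap of this pair moves by 0.3 kcal/mol, which lies within the 0.4 kcal/mol that covers eight cases of ten; the 2-thienyl member has the lower barrier in electronic energy; in the zero-point-corrected energy the two are too close to call.

How often such an estimate holds was counted on some computed cases of the class; for further cases it may hold less often.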